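Here is the step on the board: `CC/[C:9](C)=[S+:1]/[O-:3].CC(=O)[C:4]#[CH:2]>>CC[C@@:9]1(C)[S:1][O:3][CH:2]=[C:4]1C(C)=O`. On seeing these structures, the forecaster reasoned that the negatively charged O3 should be the more nucleophilic end of the three-atom dipole. The step drawn here, read from left to right, is a 1,3-dipolar cycloaddition of a sulfine (a thiocarbonyl oxide) to an alkyne. Partner A is `CC/[C:9](C)=[S+:1]/[O-:3]`, which bears S1, O3 and C9, and partner B is `[CH:2]#[C:4]C(C)=O`, which bears C2 and C4.

You can read the rest off the drawing yourself. C9 carries a methyl and an ethyl group, C4 carries the acetyl group, and C2 carries a hydrogen. Two new bonds close a five-membered ring, C9-C4 and O3-C2. C9-S1 drops to a single bond, and C4-C2 drops to a double bond.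

Now follow the forecaster's line of thought. The forecaster judged the beta carbon C2 to be the electrophilic end of partner B. That pairing should make O3-C2 the shorter forming bond at the saddle point, with C9-C4 the longer one. The forecaster argued that the ethyl and methyl groups on C9 facing the acetyl group on C4 should hold C9-C4 back still further.

What about the height of the barrier? The forecaster thought the acetyl group should make partner B a good dipolarophile. It reasoned that bending an alkyne should cost more than bending an alkene, and it reasoned that the encumbered dipole carbon C9 should add to the bill. It concluded that the barrier should come from balancing these opposing effects.

And where on the path should the saddle point sit? The forecaster concluded that the transition state should be early because both new bonds should still be long, the triple bond should be only partly bent, and the charge separation of the dipole should be largely intact.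

Keep those expectations in mind as we open the calculation, and take them one at a time. It locates a saddle point with a single imaginary frequency of 415i cm-1.

How long are the two forming bonds there? Take the oxygen-carbon bond to begin with. The optimised structure has O3-C2 measuring 1.72 Å at the transition state. The forecast of 2.02 Å for O3-C2 came out 0.30 Å too long.

Now the carbon-carbon bond. Here you find C9-C4 measuring 2.72 Å. The forecast of 2.35 Å for C9-C4 came out 0.37 Å too short. For comparison, the path then ends with C9-C4 measuring 1.53 Å at the product end of the path and O3-C2 measuring 1.33 Å.

Let us turn to energy. Energies are given in electronic energy at M06-2X/def2-TZVP//B3LYP-D3(BJ)/def2-SVP in the gas phase, unless something else is named, and a barrier is counted from the separated molecules. What does the climb consist of, once you split it into distorting the partners and letting them interact? Split that way, the 11.0 kcal/mol of electronic energy to distort partner A, the 11.6 kcal/mol of electronic energy to distort partner B and the electronic interaction energy of -17.9 kcal/mol between them add up to the barrier of 4.7 kcal/mol in electronic energy above the separated molecules at B3LYP-D3(BJ)/def2-SVP in the gas phase.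

What does a surrounding medium do? Going from the gas phase to the SMD (solvation model based on density) continuum model of toluene at B3LYP-D3(BJ)/def2-SVP, in electronic energy, raises the barrier, counted from the separated molecules, by 2.3 kcal/mol. With the polar medium, going from the gas phase to the SMD (solvation model based on density) continuum model of acetonitrile at B3LYP-D3(BJ)/def2-SVP, in electronic energy, raises the barrier, counted from the separated molecules, by 3.4 kcal/mol.

And how high is the barrier across the methods? On the geometries optimised at B3LYP-D3(BJ)/def2-SVP, the saddle point's and those of the minima on both sides, the barrier in electronic energy above the separated molecules in the gas phase comes to 4.7 kcal/mol at B3LYP-D3(BJ)/def2-SVP, 14.8 kcal/mol at B3LYP-D3(BJ)/def2-TZVP, 11.1 kcal/mol at M06-2X/6-311+G(d,p), 8.3 kcal/mol at M06-2X/6-31G(d) and 16.8 kcal/mol at M06-2X/def2-TZVP. The blind forecast of 19.0 kcal/mol for the barrier in electronic energy above the separated molecules at M06-2X/def2-TZVP//B3LYP-D3(BJ)/def2-SVP in the gas phase came out 2.2 kcal/mol too high.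

One question is left, the position of the saddle point on the path. By bond order is meant the Wiberg bond order in the IAO basis, by charge the IAO charge, at B3LYP-D3(BJ)/def2-SVP. How far have the two new bonds come? The saddle point carries a bond order of 0.56 for O3-C2 at the transition state and a bond order of 0.16 for C9-C4. O3-C2 has covered 48% of the way to its product bond order, and C9-C4 has covered 16% of the way to its product bond order. On average the two forming bonds stand at 32% of their change in bond order. The blind forecast that the transition state would be early holds: the transition state is early.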